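Question: for the ring closure `C[C:6](C)=[N:3][C:7](C)=[C:4](O)O>>C[C:6]1(C)[N:3]=[C:7](C)[C:4]1(O)O`, how does the barrier change when the level of theory is changed while the geometries are kept?

Answer. The structures come first. In the reactant `C[C:6](C)=[N:3][C:7](C)=[C:4](O)O` the atoms C6, N3, C7 and C4 form an open chain. C6 carries two methyl groups and is drawn with a double bond to N3. N3 is joined by a single bond to C7, which carries one methyl group. C7 is drawn with a double bond to C4, and C4 carries two hydroxyl groups. In the product `C[C:6]1(C)[N:3]=[C:7](C)[C:4]1(O)O` the two chain ends are joined, so one new bond is needed: C4-C6 forms. The other three bonds of the chain change their drawn order in the same step. C4-C7 drops to a single bond. C7-N3 rises to a double bond. C6-N3 drops to a single bond. At the saddle point the reacting atoms form a ring of four atoms.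

An energy needs a convention, and here the level is B3LYP-D3(BJ)/def2-SVP in the gas phase and the energies are given in electronic energy, unless something else is named; a barrier is counted from the minimum at the reactant end of the path. The saddle point and the minima on both sides were optimised at that level, and every other level is a single point on those geometries.

Two things are open. What does each of the three other levels do to the barrier of this step? And how high is the barrier at each of them?

The shifts are taken in the order of the names, starting with the level that keeps the basis set of the optimisation. There, set against B3LYP-D3(BJ)/def2-SVP, B3LYP/def2-SVP//B3LYP-D3(BJ)/def2-SVP moves the barrier, counted from the minimum at the reactant end of the path, by 0.5 kcal/mol, which counts as about the same, both in electronic energy in the gas phase. Next come the two levels with the other basis set. For one of them, set against B3LYP-D3(BJ)/def2-SVP, M06-2X/def2-TZVP//B3LYP-D3(BJ)/def2-SVP raises the barrier, counted from the minimum at the reactant end of the path, by 2.4 kcal/mol, both in electronic energy in the gas phase. For the remaining one, set against B3LYP-D3(BJ)/def2-SVP, ωB97M-V/def2-TZVP//B3LYP-D3(BJ)/def2-SVP moves the barrier, counted from the minimum at the reactant end of the path, by 0.1 kcal/mol, which counts as about the same, both in electronic energy in the gas phase.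

Now the barriers themselves, in the same order. At the geometry's own level the calculation gives a 43.4 kcal/mol barrier in electronic energy above the minimum at the reactant end of the path at B3LYP-D3(BJ)/def2-SVP in the gas phase. The single points then give a 43.8 kcal/mol barrier in electronic energy above the minimum at the reactant end of the path at B3LYP/def2-SVP//B3LYP-D3(BJ)/def2-SVP in the gas phase. After that the calculation gives a 45.8 kcal/mol barrier in electronic energy above the minimum at the reactant end of the path at M06-2X/def2-TZVP//B3LYP-D3(BJ)/def2-SVP in the gas phase. The closing entry of the series is a 43.3 kcal/mol barrier in electronic energy above the minimum at the reactant end of the path at ωB97M-V/def2-TZVP//B3LYP-D3(BJ)/def2-SVP in the gas phase.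

The reaction energies go through the same four levels. The calculation gives an 8.5 kcal/mol reaction energy in electronic energy between the minima at the two ends of the path at B3LYP-D3(BJ)/def2-SVP in the gas phase. The next level gives an 8.7 kcal/mol reaction energy in electronic energy between the minima at the two ends of the path at B3LYP/def2-SVP//B3LYP-D3(BJ)/def2-SVP in the gas phase. Then comes a 5.5 kcal/mol reaction energy in electronic energy between the minima at the two ends of the path at M06-2X/def2-TZVP//B3LYP-D3(BJ)/def2-SVP in the gas phase. The series ends with a 2.1 kcal/mol reaction energy in electronic energy between the minima at the two ends of the path at ωB97M-V/def2-TZVP//B3LYP-D3(BJ)/def2-SVP in the gas phase.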